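What could the forecaster see? It could see the drawing of the step, the bonds that change, the level and the medium. It could see no number of the calculation. The step as drawn is `[CH:3]#[N+:9][S-:6].C[C:4](C)=[CH:1]c1ccco1>>C[C:4]1(C)[CH:3]=[N:9][S:6][C@H:1]1c1ccco1`. The step drawn here, read from left to right, is a 1,3-dipolar cycloaddition of a nitrile sulfide to an alkene. Partner A is `[CH:3]#[N+:9][S-:6]`, which bears C3, S6 and N9, and partner B is `C[C:4](C)=[CH:1]c1ccco1`, which bears C1 and C4.

Two bonds form, C3-C4 and S6-C1. C1 bears the furan ring, and C4 bears two methyl groups. The product holds a five-membered ring with sulfur and nitrogen side by side.

Which forming bond should be the shorter at the saddle point? The forecaster pictured the furan ring on C1 as a donor through its oxygen, pushing electron density to C4. It reasoned, probably mistakenly, that the two methyl groups would raise the nucleophilicity of C4 further; methyl groups on C4 tend instead to push electron density towards C1. The forecaster thought that C3 would be the electrophilic end of the dipole and that the sulfur end would be comparatively passive. C4 should therefore attack C3 ahead of the sulfur closing onto C1. The forecaster reasoned that a sulfur-carbon bond was long by nature and that the lag would stretch S6-C1 further still. S6-C1 should therefore stand at a clearly greater distance than C3-C4.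

How high should the climb be, and where should the saddle point lie? The forecaster judged the dipole to be a high-energy species and the alkene a good partner. It expected the methyl groups to add some cost, since C4 must form the more advanced bond. Both forming bonds should still be long at the saddle point, and the ring closure should release energy, so the transition state should lie early.

How long are the forming bonds? The optimised structure is a saddle point with a single imaginary frequency of 342i cm-1. It has C3-C4 at 2.14 Å at the transition state. The forecast of 2.20 Å for C3-C4 is 0.06 Å longer than the calculated value and counts as a hit. At the sulfur terminus the structure has S6-C1 at 3.10 Å; the forecast of 2.55 Å for S6-C1 is 0.55 Å shorter than the calculated value. For comparison, the path ends with C3-C4 at 1.52 Å at the product end of the path and S6-C1 at 1.88 Å.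

How far have the bonds come at that point? Charges are IAO charges and bond orders are Wiberg bond orders in the IAO basis, at B3LYP-D3(BJ)/def2-SVP. The saddle point has C3-C4 with a bond order of 0.32 at the transition state and S6-C1 with a bond order of 0.17. Beside these stand C3-N9 with a bond order of 2.21 and C4-C1 with a bond order of 1.48. C3-C4 has covered 33% of the way to its product bond order, and S6-C1 has covered 18% of the way to its product bond order. The two forming bonds have made 26% of their change in bond order on average. On the position of the saddle point, the blind forecast that the transition state would be early holds: the saddle point is early.

In what sequence do the bonds change? Along the path C3-C4 changes before S6-C1, and along the path the bonds change in one stage. Of the stretching of the two forming bonds in the imaginary mode, C3-C4 makes up 93%.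

Which way does charge run between the partners? Partner B has given up 0.08 e of charge at the transition state, and partner A has taken up 0.08 e of charge at the transition state. The frontier orbitals stand beside this: the gap from the HOMO of partner B to the LUMO of partner A at B3LYP-D3(BJ)/def2-SVP, 4.8 eV, is smaller than the gap from the HOMO of partner A to the LUMO of partner B at B3LYP-D3(BJ)/def2-SVP, 5.6 eV.

What does it cost to reach this structure? Unless something else is named, an energy here is an electronic energy at B3LYP-D3(BJ)/def2-TZVP on geometries from B3LYP-D3(BJ)/def2-SVP in the gas phase, and a barrier is counted from the complex of the two partners. Split by partner, the cost reads off the two distortions and the attraction between the distorted molecules: the 12.7 kcal/mol of electronic energy to distort partner A, the 7.4 kcal/mol of electronic energy to distort partner B and the electronic interaction energy of -14.2 kcal/mol between them add up to the barrier of 5.9 kcal/mol in electronic energy above the separated molecules at B3LYP-D3(BJ)/def2-SVP in the gas phase. Across the step the calculation gives a reaction energy in electronic energy between the minima at the two ends of the path at B3LYP-D3(BJ)/def2-TZVP//B3LYP-D3(BJ)/def2-SVP in the gas phase that comes to -32.3 kcal/mol. The climb itself comes out as a barrier of 13.1 kcal/mol in electronic energy above the complex of the two partners at B3LYP-D3(BJ)/def2-TZVP//B3LYP-D3(BJ)/def2-SVP in the gas phase. The blind forecast of 13.0 kcal/mol for the barrier in electronic energy above the complex of the two partners at B3LYP-D3(BJ)/def2-TZVP//B3LYP-D3(BJ)/def2-SVP in the gas phase lies 0.1 kcal/mol under the calculated value and counts as a hit. With the geometries unchanged, a better level, ωB97M-V/def2-TZVP, gives this step a barrier of 17.6 kcal/mol above the complex of the two partners and a reaction energy of -44.3 kcal/mol.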